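`[CH2:8]=[N+:1]=[N-:2].COC(OC)[CH:3]=[C:7](C)C>>COC(OC)[C@H:3]1[N:2]=[N:1][CH2:8][C:7]1(C)C`

`[CH2:8]=[N+:1]=[N-:2].CC(C)(C)O[CH:3]=[C:7](C)C>>CC(C)(C)O[C@H:3]1[N:2]=[N:1][CH2:8][C:7]1(C)C`

Read from left to right, both reactions drawn here are of one class: each is a 1,3-dipolar cycloaddition of a diazo compound to an alkene.

One change separates the two drawings: the group on C3. In the dimethoxymethyl member, C3 carries a dimethoxymethyl group, a carbon with one hydrogen and two methoxy groups on it. In the tert-butoxy member, C3 carries a tert-butoxy group, bonded through its oxygen, with a tert-butyl group on that oxygen. Note to self: the rest of the drawing is shared. The diazo partner in both is diazomethane: methylene carbon C8, central N1 with the formal positive charge, terminal N2 with the formal negative charge. The alkene in both has its double bond between C3 and C7; C3 also holds one hydrogen, and C7 holds two methyl groups. Two bonds form, C8-C7 and N2-C3. No bond breaks outright as drawn. C8-N1 drops to a single bond, and C7-C3 drops to a single bond. The changed group sits directly on C3, an atom that gains a bond. Each product is a ring of five atoms, C3, N2, N1, C8 and C7, with a double bond between the two nitrogens, two methyl groups on C7, and the changed group and one hydrogen on C3.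

The zero of both barriers is the separated molecules; all barriers here are electronic energies from one level, B3LYP-D3(BJ)/def2-SVP; no structure is optimised anew in the solvent model: the geometries are the gas-phase ones; gaps of 1.0 kcal/mol or less are left uncalled.

The dimethoxymethyl member's barrier stands at 13.6 kcal/mol and the tert-butoxy member's at 17.5 kcal/mol in the gas phase; the dimethoxymethyl member's is the lower by 3.9 kcal/mol.

The dimethoxymethyl member comes to a barrier of 14.3 kcal/mol in a conductor-like polarizable continuum model of toluene, the tert-butoxy member to one of 18.3 kcal/mol; the gap is 4.0 kcal/mol, and the lower barrier is the dimethoxymethyl member's.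

Going from the gas phase to the conductor-like model of toluene, the barrier of the dimethoxymethyl member moves by +0.7 kcal/mol, that of the tert-butoxy member by +0.8 kcal/mol; with its sign, as the tert-butoxy member's barrier less the dimethoxymethyl member's, the gap reads +3.9 kcal/mol and then +4.0 kcal/mol: a move of 0.1 kcal/mol.

Taking the counted pairs of the class together, 143 pairs of 163 reactions, by size, the median move is 0.5 kcal/mol for a barrier and 0.3 kcal/mol for a gap, and eight gaps of ten move by 0.6 kcal/mol or less; of the 119 pairs whose gap is called in the gas phase, the order in the conductor-like model of toluene is the same in 118, the reverse in none and too close to call in 1; the class's count takes in this pair too.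

When a further pair of the class is taken up, take the gap in the gas phase as the estimate of the gap in the conductor-like model of toluene, usually to within 0.6 kcal/mol; the barriers themselves move somewhat further: 0.5 kcal/mol in the median against 0.3 kcal/mol, less than twice as far; these numbers are on the change of medium alone, not on how true the continuum model is.

With 0.1 kcal/mol, the move of this pair's gap lies within the allowance of 0.6 kcal/mol; the pair's order holds: the dimethoxymethyl member has the lower barrier in the gas phase and in the conductor-like model of toluene.

How often such an estimate holds was counted on some computed cases of the class; for further cases it may hold less often.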